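How high is the barrier of the step `C1CN(C(=O)c2cc([c:3]([cH:4][cH:2]2)OCc2cc(ccc2)Cl)C)CCC1C(N)=O.F[C:6](F)F>>C(=O)(N1CCC(C(N)=O)CC1)C1[CH:2][C@H:4]([C:6](F)(F)F)[C:3](OCc2cccc(c2)Cl)=C(C=1)C`, and how long is C4-C6 at the saddle point?

The forecaster saw the structures, the bonds that change, the level, the medium and the question; it saw no number of the calculation. As drawn, the step is an attack of a small carbon radical on a carbon of a six-membered aromatic ring. C4-C6 forms, and in the product C4 bears the trifluoromethyl group and a hydrogen. The ring bonds C2-C4 and C4-C3 drop to single bonds.

The forecaster reasoned that the three fluorines made the radical strongly electrophilic. It reasoned that the oxygen on C3 would raise the orbital coefficient at C4, and that this would suit such a partner. The forecaster thought that the oxygen lone pair could stabilize the spin developing at C3. The forecaster judged that the amide carbonyl would withdraw only mildly from C4. An activated ring should lower the barrier below that of plain benzene. The forecaster concluded that a strong new carbon-carbon bond to so reactive a radical would make the step clearly exothermic. Such a step should have an early transition state with the ring barely distorted. The forecaster inferred that the forming bond would be much longer than a finished one.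

Energies and structures were computed with OrbMol v2, a neural network potential. Gas-phase electronic energy is meant, measured from the separate molecules.

Now the energies of the step. Between its two sides the calculation places a reaction energy of -24.2 kcal/mol between the separate, relaxed molecules of both sides. The climb is a barrier that comes to 2.0 kcal/mol. The blind forecast of 2.5 kcal/mol for the barrier turned out 0.5 kcal/mol too high. The path was traced from one starting conformer.

Next, the geometry. The two ring bonds at the attacked carbon appear as C2-C4 at 1.39 Å at the start of the path and C4-C3 at 1.39 Å at the reactant end of the path. Next come C2-C4 at 1.41 Å at the saddle point and C4-C3 at 1.41 Å in the transition structure. Then come C2-C4 at 1.50 Å in the path's last minimum and C4-C3 at 1.50 Å at the path's product end. The new bond has C4-C6 at 1.53 Å at the product end. The distance named in the question is C4-C6 at 2.20 Å in the transition structure. The forecast of 2.35 Å for C4-C6 lay 0.15 Å too long. The potential aims to copy ωB97M-V with def2-TZVPD. To agree with DFT on similar steps, the energy of the separated reactants was raised by four tenths of a kcal/mol.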